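In `CC(C)(C)c1cc[c:4]([N+:2]#[C-:3])cc1>>CC(C)(C)c1cc[c:4]([C:3]#[N:2])cc1`, the ring carbon C4 carries N2 on the left, and N2 carries the terminal atom C3; N2 bears the formal positive charge and C3 the formal negative one. A tert-butyl group stands on the ring carbon para to C4, and the two ring positions next to C4 carry hydrogen. On the right, C4 carries C3, N2 is the terminal atom, and neither bears a formal charge. The C4-C3 bond forms and the C4-N2 bond breaks. The step drawn here, read from left to right, is a rearrangement of an isocyanide to a nitrile.

The saddle point and the minima on both sides were optimised at B3LYP-D3(BJ)/def2-SVP in gas phase. How high does that saddle point stand above the reactant, what energy separates the two sides, and how far do these numbers differ from one level of theory to the next on those geometries?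

For the energies that follow, unless something else is named, an energy here is an electronic energy at B3LYP-D3(BJ)/def2-SVP in the gas phase, and a barrier is counted from the reactant at its lowest located minimum. Starting from the level of the geometry itself, the step has a barrier of 42.0 kcal/mol in electronic energy above the reactant at its lowest located minimum at B3LYP-D3(BJ)/def2-SVP in the gas phase. Between the two sides lies a reaction energy of -19.5 kcal/mol in electronic energy between the separate, relaxed molecules of the two sides at B3LYP-D3(BJ)/def2-SVP in the gas phase.

Every further level is a single point on those geometries, taken one functional after another and, within each, one basis set after another. The first single point yields a barrier of 41.8 kcal/mol in electronic energy above the reactant at its lowest located minimum at B3LYP/def2-SVP//B3LYP-D3(BJ)/def2-SVP in the gas phase. For the two sides it gives a reaction energy of -19.7 kcal/mol in electronic energy between the separate, relaxed molecules of the two sides at B3LYP/def2-SVP//B3LYP-D3(BJ)/def2-SVP in the gas phase. In terms of the saddle point, going from B3LYP-D3(BJ)/def2-SVP to B3LYP/def2-SVP//B3LYP-D3(BJ)/def2-SVP, in electronic energy in the gas phase, moves the barrier, counted from the reactant at its lowest located minimum, by 0.2 kcal/mol, which counts as about the same.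

Another basis set comes next, with a barrier of 38.6 kcal/mol in electronic energy above the reactant at its lowest located minimum at B3LYP/6-31G(d)//B3LYP-D3(BJ)/def2-SVP in the gas phase. The two sides now stand at a reaction energy of -21.8 kcal/mol in electronic energy between the separate, relaxed molecules of the two sides at B3LYP/6-31G(d)//B3LYP-D3(BJ)/def2-SVP in the gas phase. Going from B3LYP-D3(BJ)/def2-SVP to B3LYP/6-31G(d)//B3LYP-D3(BJ)/def2-SVP, in electronic energy in the gas phase, lowers the barrier, counted from the reactant at its lowest located minimum, by 3.4 kcal/mol.

A different functional enters with a barrier of 42.0 kcal/mol in electronic energy above the reactant at its lowest located minimum at ωB97X-D/def2-SVP//B3LYP-D3(BJ)/def2-SVP in the gas phase. Its counterpart for the two sides is a reaction energy of -19.1 kcal/mol in electronic energy between the separate, relaxed molecules of the two sides at ωB97X-D/def2-SVP//B3LYP-D3(BJ)/def2-SVP in the gas phase. Going from B3LYP-D3(BJ)/def2-SVP to ωB97X-D/def2-SVP//B3LYP-D3(BJ)/def2-SVP, in electronic energy in the gas phase, moves the barrier, counted from the reactant at its lowest located minimum, by 0.0 kcal/mol, which counts as about the same.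

A second basis set with that functional brings a barrier of 38.8 kcal/mol in electronic energy above the reactant at its lowest located minimum at ωB97X-D/def2-TZVP//B3LYP-D3(BJ)/def2-SVP in the gas phase. The calculation pairs it with a reaction energy of -20.7 kcal/mol in electronic energy between the separate, relaxed molecules of the two sides at ωB97X-D/def2-TZVP//B3LYP-D3(BJ)/def2-SVP in the gas phase. Going from B3LYP-D3(BJ)/def2-SVP to ωB97X-D/def2-TZVP//B3LYP-D3(BJ)/def2-SVP, in electronic energy in the gas phase, lowers the barrier, counted from the reactant at its lowest located minimum, by 3.2 kcal/mol.

The final functional provides a barrier of 37.8 kcal/mol in electronic energy above the reactant at its lowest located minimum at PBE0-D3(BJ)/def2-TZVP//B3LYP-D3(BJ)/def2-SVP in the gas phase. Across the step it assigns a reaction energy of -21.5 kcal/mol in electronic energy between the separate, relaxed molecules of the two sides at PBE0-D3(BJ)/def2-TZVP//B3LYP-D3(BJ)/def2-SVP in the gas phase. Going from B3LYP-D3(BJ)/def2-SVP to PBE0-D3(BJ)/def2-TZVP//B3LYP-D3(BJ)/def2-SVP, in electronic energy in the gas phase, lowers the barrier, counted from the reactant at its lowest located minimum, by 4.2 kcal/mol.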